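In `Fc1c(F)c(F)c(C[S@H+:7][SiH2-:3])c(F)c1F>>Fc1c(F)c(F)c(C[S:7][SiH3:3])c(F)c1F`, sulfur S7 and silicon Si3 are bonded to each other at the start, and each carries a formal charge. S7 bears the positive charge and holds the hydrogen H7 and a methylene group, which links it to a benzene ring with five fluorine atoms. Si3 bears the negative charge and holds two hydrogens of its own. On the right of the arrow, both formal charges are gone: S7 is bonded to the methylene group and to Si3, and Si3 holds three hydrogens. The S7-H7 bond breaks in this step, and Si3-H7 forms as a new bond. As drawn, from left to right, this step is a shift of a hydrogen from sulfur to silicon in the Lewis adduct of a silylene with a single thiol molecule, the second half of the insertion into the S-H bond, computed in the gas phase.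

How high is the saddle point between these two structures? From which starting point is that height counted, and how does the number respond to the level of theory and to the surrounding medium? The height of one saddle point can be quoted as several numbers, all of them correct. Throughout this account, unless the sentence names something else, read every energy as electronic energy at ωB97M-V/def2-TZVP on geometries from B3LYP-D3(BJ)/def2-SVP in the gas phase and every barrier as measured from the reactant at its lowest located minimum. For this saddle point the calculation arrives at a barrier that comes to 19.5 kcal/mol in electronic energy above the reactant at its lowest located minimum at ωB97M-V/def2-TZVP//B3LYP-D3(BJ)/def2-SVP in the gas phase.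

The starting point comes next. The minimum at the reactant end of the path is a zero of its own. The same saddle point has a barrier that comes to 17.4 kcal/mol in electronic energy above the minimum at the reactant end of the path at ωB97M-V/def2-TZVP//B3LYP-D3(BJ)/def2-SVP in the gas phase.

The level of theory is the next thing to vary, with the geometries held fixed. Level after level on the same structures (the saddle point and the minima on both sides, from B3LYP-D3(BJ)/def2-SVP), the barrier in electronic energy above the reactant at its lowest located minimum in the gas phase reads 16.7 kcal/mol at B3LYP-D3(BJ)/def2-SVP, 18.5 kcal/mol at M06-2X/def2-TZVP, 17.7 kcal/mol at ωB97X-D/def2-SVP, 18.4 kcal/mol at ωB97X-D/def2-TZVP and 19.5 kcal/mol at ωB97M-V/def2-TZVP. Each entry can also be set against the level that supplied the geometries. From B3LYP-D3(BJ)/def2-SVP to M06-2X/def2-TZVP//B3LYP-D3(BJ)/def2-SVP the barrier, counted from the reactant at its lowest located minimum, rises by 1.8 kcal/mol; both barriers are in electronic energy in the gas phase. In the same comparison, from B3LYP-D3(BJ)/def2-SVP to ωB97X-D/def2-TZVP//B3LYP-D3(BJ)/def2-SVP the barrier, counted from the reactant at its lowest located minimum, rises by 1.7 kcal/mol; both barriers are in electronic energy in the gas phase.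

What happens to the count once a continuum surrounds the molecule? Two solvents enter here, each through two continuum models. For the first solvent, the barrier, counted from the reactant at its lowest located minimum, rises by 2.2 kcal/mol on the way from the gas phase into a conductor-like polarizable continuum model of toluene, at B3LYP-D3(BJ)/def2-SVP, in electronic energy, and the barrier, counted from the reactant at its lowest located minimum, rises by 1.4 kcal/mol on the way from the gas phase into the SMD (solvation model based on density) continuum model of toluene, at B3LYP-D3(BJ)/def2-SVP, in electronic energy. For the second solvent, the barrier, counted from the reactant at its lowest located minimum, rises by 4.3 kcal/mol on the way from the gas phase into a conductor-like polarizable continuum model of acetonitrile, at B3LYP-D3(BJ)/def2-SVP, in electronic energy, and the barrier, counted from the reactant at its lowest located minimum, rises by 3.8 kcal/mol on the way from the gas phase into the SMD (solvation model based on density) continuum model of acetonitrile, at B3LYP-D3(BJ)/def2-SVP, in electronic energy.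

Where does the step lead? The path ends with a reaction energy that comes to -47.5 kcal/mol in electronic energy between the minima at the two ends of the path at ωB97M-V/def2-TZVP//B3LYP-D3(BJ)/def2-SVP in the gas phase. The step has a reaction energy that comes to -46.6 kcal/mol in electronic energy between the minima at the two ends of the path at B3LYP-D3(BJ)/def2-SVP in the gas phase.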